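How far has each moving proton travelled when this step reaches its saddle point? I start from the drawing: `N#Cc1cc[c:7](=[O:2])[nH:3]c1.[OH2:4]>>N#Cc1cc[c:7]([OH:2])[n:3]c1.[OH2:4]`. The step drawn here, read from left to right, is a tautomerisation by a 1,3-proton shift over one relay molecule. Partner A is `N#Cc1cc[c:7](=[O:2])[nH:3]c1`, which bears O2, N3, C7 and H3, and partner B is `[OH2:4]`, which bears H4 and O4.

I read partner A atom by atom. Its ring has six atoms. N3 sits in that ring and carries H3. C7 is its neighbour and carries O2 through a double bond. The cyano group stands on the ring carbon across from C7. Partner B has O4, with H4 on it. On the right of the arrow, the former H3 sits on O4, the former H4 sits on O2, and N3 carries no hydrogen. I list the changes now. H3-O4 forms. O2-H4 forms. H3-N3 breaks. O4-H4 breaks. C7-O2 drops to a single bond. So O4 gives away one hydrogen and takes another, and it ends as the same kind of molecule it began as.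

That leaves me with open questions. Does O4 take H3 while it hands H4 to O2, or does one transfer run its course alone? Is there an intermediate on the way? Which bonds have moved furthest at the saddle point? How high is it?

I begin with the ends of the path, for scale. The bonds that must break start from H3-N3 at 1.03 Å at the reactant end of the path and O4-H4 at 0.98 Å. The bonds that must form finish at H3-O4 at 0.99 Å at the product end of the path and O2-H4 at 1.00 Å. Now the saddle point itself. The optimised structure there has lengths of 1.14 Å for H3-O4 and 1.34 Å for O2-H4 and 1.40 Å for H3-N3 and 1.12 Å for O4-H4 at the transition state.

Lengths alone leave me short of a measure of progress, so I turn to bond orders. Bond orders are Wiberg bond orders in the IAO basis and charges are IAO charges, at B3LYP-D3(BJ)/ma-def2-SVP (with p functions on hydrogen). I take H3 now. H3-N3 stands at 62% of its change in bond order at the transition state, and H3-O4 stands at 62% of its change in bond order. Then H4. O2-H4 stands at 39% of its change in bond order, and O4-H4 stands at 38% of its change in bond order. H3-O4 is further along than O2-H4 at the transition state. And the carbon-oxygen bond? The saddle point has a C7-O2 bond order of 1.35 at the transition state.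

Where does the saddle point lie between the two ends? The four forming and breaking bonds have made 50% of their change in bond order on average, and the saddle point is central. Is there a break in the path? The path runs in one stage. Along the path H3-O4 and H3-N3 change together, and along the path O2-H4 and O4-H4 change together.

What moves as the structure crosses the saddle? The mode has a single imaginary frequency of 1165i cm-1. Of the stretching of the four forming and breaking bonds in the imaginary mode, H3-N3 makes up 35%.

Which partner gives electrons? Partner B has given up 0.12 e of charge at the transition state, and partner A has taken up 0.12 e of charge at the transition state.

Now I come to the height. Energies are given in enthalpy at ωB97M-V/def2-TZVP//B3LYP-D3(BJ)/ma-def2-SVP (with p functions on hydrogen) in a conductor-like polarizable continuum model of water, unless something else is named, and a barrier is counted from the complex of the two partners; the geometries were optimised in that medium too. The calculation gives an 11.6 kcal/mol barrier above the complex of the two partners, in enthalpy at ωB97M-V/def2-TZVP//B3LYP-D3(BJ)/ma-def2-SVP (with p functions on hydrogen) in a conductor-like polarizable continuum model of water. Where does the step end? It ends with a reaction energy of 2.9 kcal/mol between the minima at the two ends of the path, in enthalpy at ωB97M-V/def2-TZVP//B3LYP-D3(BJ)/ma-def2-SVP (with p functions on hydrogen) in a conductor-like polarizable continuum model of water.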